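Here is the step on our board: `C[C:7](C)=[S+:8][O-:9].FC(F)C[C:4]#[CH:6]>>C[C:7]1(C)[S:8][O:9][C:4](CC(F)F)=[CH:6]1`. On the left, C7 carries two methyl groups and is double-bonded to S8, which bears a formal positive charge and holds O9 with its formal negative charge. In the other molecule, C6 carries a hydrogen, and C4 carries a methylene group with a difluoromethyl end. As drawn, from left to right, this step is a 1,3-dipolar cycloaddition of a sulfine (a thiocarbonyl oxide) to an alkyne. Partner A is `C[C:7](C)=[S+:8][O-:9]`, which bears C7, S8 and O9, and partner B is `[CH:6]#[C:4]CC(F)F`, which bears C4 and C6.

We count the changes from the drawing. Two bonds form, C7-C6 and O9-C4, and they close a five-membered ring of C7, S8, O9, C4 and C6. C7-S8 drops to a single bond. C6-C4 is drawn triple on the left and double on the right. S8-O9 is drawn single on both sides, and we keep an eye on it too. So the questions on our board are these. Do the new bonds arise in one stage or in two? How far has each come at the saddle point? Which pair of frontier orbitals lies closest in energy? What does it cost to bend each partner into shape, how high is the barrier, and where does the step end?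

We take the geometry now. The optimised saddle point has 2.12 Å for C7-C6 and 2.27 Å for O9-C4 at the transition state. In the closed ring we find C7-C6 measuring 1.51 Å at the product end of the path and O9-C4 measuring 1.36 Å.

For the bonding, charges are IAO charges and bond orders are Wiberg bond orders in the IAO basis, at B3LYP-D3(BJ)/def2-SVP. The new bonds show a bond order of 0.39 for C7-C6 at the transition state and a bond order of 0.26 for O9-C4. The bonds already present show a bond order of 1.26 for C7-S8, a bond order of 2.47 for C6-C4 and a bond order of 1.14 for S8-O9. C7-C6 has covered 38% of the way to its product bond order, and O9-C4 has covered 24% of the way to its product bond order. The two forming bonds have made 31% of their change in bond order on average, and the saddle point is early. Along the path the bonds change in one stage, and along the path O9-C4 lags behind C7-C6.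

Now the frontier orbitals. The gap from the HOMO of partner B to the LUMO of partner A at B3LYP-D3(BJ)/def2-SVP, 6.0 eV, is smaller than the gap from the HOMO of partner A to the LUMO of partner B at B3LYP-D3(BJ)/def2-SVP, 7.1 eV.

We turn to energies. For these, unless the sentence names something else, read every energy as electronic energy at ωB97M-V/def2-TZVP on geometries from B3LYP-D3(BJ)/def2-SVP in the gas phase and every barrier as measured from the separated molecules. What does the bending cost? The electronic distortion energy of partner A at B3LYP-D3(BJ)/def2-SVP in the gas phase, 16.9 kcal/mol, is larger than that of partner B, 10.4 kcal/mol. The two bent partners then meet with an electronic interaction energy of -16.6 kcal/mol between the two distorted partners at the transition state at B3LYP-D3(BJ)/def2-SVP in the gas phase.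

How high is the climb? The calculation gives a barrier that comes to 21.3 kcal/mol in electronic energy above the separated molecules at ωB97M-V/def2-TZVP//B3LYP-D3(BJ)/def2-SVP in the gas phase.

And where does the step end? We arrive at a -50.1 kcal/mol reaction energy in electronic energy between the separate, relaxed molecules of the two sides at ωB97M-V/def2-TZVP//B3LYP-D3(BJ)/def2-SVP in the gas phase.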